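`[CH2:9]=[O+:7][O-:1].O=C1CCC[CH:6]=[C:3]1F`

The bonds to be made are C9-C6 and O1-C3, and the labelled reaction `[CH2:9]=[O+:7][O-:1].O=C1CCC[CH:6]=[C:3]1F>>O=C1CCC[C@@H:6]2[CH2:9][O:7][O:1][C@:3]12F` draws them on its right-hand side. As drawn, from left to right, this step is a 1,3-dipolar cycloaddition of a carbonyl oxide to an alkene. On the left, `[CH2:9]=[O+:7][O-:1]` is the carbonyl oxide: a chain of three heavy atoms in which C9, a methylene end, is doubly bonded to O7, which bears the formal positive charge, and O7 is singly bonded to O1, which bears the formal negative charge. Its partner `O=C1CCC[CH:6]=[C:3]1F` is a six-membered cyclic ketone with one ring double bond, C6-C3. On the right, `O=C1CCC[C@@H:6]2[CH2:9][O:7][O:1][C@:3]12F` is bicyclic: a five-membered ring of C9, O7, O1, C3 and C6 shares the C6-C3 edge with the six-membered ketone ring. No bond is broken outright. C9-O7 drops to a single bond, which leaves O7 and O1 uncharged, and C6-C3 drops to a single bond. On the alkene, C3 carries fluorine and the ketone carbon; in the product its four neighbours are fluorine, O1, C6 and that ketone carbon. C6 carries one hydrogen and a ring methylene group, and its new neighbour is C9. C6 and C3 are drawn as stereocentres in the product, each with a defined configuration. Reaction energies are differences between the separate, relaxed molecules of the two sides; only the level of the energy changes: the geometries are those of B3LYP-D3(BJ)/def2-SVP; electronic energies in the gas phase are used throughout. At B3LYP-D3(BJ)/def2-SVP this step's reaction energy is -69.9 kcal/mol; at B3LYP-D3(BJ)/def2-TZVP it is -61.9 kcal/mol: the reaction energy shifts by +8.0 kcal/mol. In this class, with 241 steps counted, shifts run from +6.5 kcal/mol to +8.1 kcal/mol in eight cases of ten, with a median of +7.1 kcal/mol; among those counted, this step lies inside that span. On a further step of the class, add 7.1 kcal/mol to its reaction energy at B3LYP-D3(BJ)/def2-SVP to estimate the one at B3LYP-D3(BJ)/def2-TZVP, with a margin of 1.0 kcal/mol (how far the span above reaches from its median); such a margin covers the move from one level to the other and says nothing of the error left at the second. Worked on this step, -69.9 kcal/mol plus 7.1 kcal/mol makes -62.8 kcal/mol, where B3LYP-D3(BJ)/def2-TZVP gives -61.9 kcal/mol; 0.9 kcal/mol apart, inside the margin. On the same geometries the more reliable ωB97M-V/def2-TZVP gives this step a reaction energy of -73.7 kcal/mol.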